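Every bond and every stereocentre stays in place across this step, and start and end are drawn alike: `C1C[C:5]1(CC(N1C[C@H]2N(CCCC2)CC1)=O)[C@@H:4]1[N:2]([C@H:6]([CH:3]2CC2)[CH2:7][CH2:8][CH2:1]1)S(c1ccc(Cl)cc1)(=O)=O`. The moving part is the ring C4-C1-C8-C7-C6-N2, whose nitrogen carries a chlorophenylsulfonyl group, while C4 holds C5, a cyclopropane carbon bearing the amide side chain, and C6 holds C3, a cyclopropyl carbon. The step is a piperidine ring leaving its chair. The chair is the one in which C5 on C4 is equatorial and C3 on C6 is equatorial. Both geometries and energies stem from OrbMol v2 (a neural network potential).

The forecaster began at N2, reasoning that the arylsulfonyl group left that nitrogen flattened, with its substituent close to the plane of the ring. In the starting chair, the large groups on both neighbouring carbons lay in almost that same plane and pressed on the sulfonyl oxygens and the aryl group, with C5 the worst offender and C3 a milder one. The start therefore looked like an unusually strained chair, probably already somewhat flattened around C4 and N2. Twisting about the C4-N2 and C6-N2 bonds took C5 and C3 out of the sulfonyl plane, and the forecaster judged that this recovered enough of the cost to leave the end only modestly above the start. The barrier was likewise placed below that of an ordinary piperidine, with strain partly released on the way up. Against that gain, the forecaster still charged the eclipsing of ring bonds near crowded C4 and the concerted rotation of the sulfonyl group, while the flattened nitrogen was taken to ease distortion a little.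

From the chair the ring passes to a twist-boat. Gas-phase electronic energy is meant, measured from the starting minimum. The path climbs over a 6.4 kcal/mol barrier. The barrier belongs to one initial conformer. The step ends 3.3 kcal/mol above its start. The path also has a barrier of 3.1 kcal/mol for the way back. Two readings of the geometry follow the ring along this path. The angle sum at N2 reads 351° in the transition state, against about 355° in the chair and about 360° in the twist-boat. At the transition state the total pucker of the ring comes to 0.60 Å; it is 0.59 Å in the chair and 0.82 Å in the twist-boat. The potential was fitted to ωB97M-V with def2-TZVPD. The forecast can now be scored. On the barrier the forecaster offered 8.5 kcal/mol, which is 2.1 kcal/mol too high. For the end minus the start the guess was 3.0 kcal/mol, 0.3 kcal/mol too low. This is the first leg of a ring inversion; the way on to the other chair was not computed.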